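What has to break in `CC(=O)c1ccc([C:10]2=[C:6](C)[C:7](=[O:1])[C:2](=[O:4])[O:9]2)cc1>>CC(=O)c1ccc([C:10]([C:6](C)=[C:7]=[O:1])=[O:9])cc1.[C-:2]#[O+:4]`, and what stands at each labelled atom on either side of the arrow?

The step drawn here, read from left to right, is a loss of carbon monoxide from a furan-2,3-dione to an alpha-oxoketene.

O9-C2 and C2-C7 break, and no bond forms between atoms that were apart. Both of these bonds end at C2, a ring carbon that carries O4 as its carbonyl oxygen. C2 and O4 leave as carbon monoxide, `[C-:2]#[O+:4]`, with a formal negative charge on C2 and a formal positive charge on O4. C2-O4 is drawn double in the reactant and triple in this product. The reactant `CC(=O)c1ccc([C:10]2=[C:6](C)[C:7](=[O:1])[C:2](=[O:4])[O:9]2)cc1` has a five-membered ring of O9, C10, C6, C7 and C2, in which the carbonyl carbons C7 and C2 are bonded to each other and a double bond joins C10 and C6. C6 carries a methyl group, and C10 carries a benzene ring with an acetyl group para to C10. The other product, `CC(=O)c1ccc([C:10](=[O:9])[C:6](C)=[C:7]=[O:1])cc1`, is an open chain. O9, the ring oxygen of the reactant, is a ketone oxygen on C10 in this chain: O9-C10 rises to a double bond. C6-C10 drops to a single bond. C7-C6 rises to a double bond, and C7 is the central carbon of the ketene unit, bonded to C6 and O1 alone.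

Nothing was optimised in a solvent model: the gas-phase geometries are kept, and the energy in such a model is computed on them as they are; the barriers told here are electronic energies, all at B3LYP-D3(BJ)/def2-SVP; barriers are heights above the reactant at its lowest located minimum. This step's barrier stands at 35.7 kcal/mol in the gas phase and at 37.2 kcal/mol in a conductor-like polarizable continuum model of toluene: a change of +1.5 kcal/mol. Across the 368 steps counted in this class, the median shift of the barrier is +1.7 kcal/mol; eight of ten lie between +0.9 kcal/mol and +2.0 kcal/mol; this step belongs to those counted and lies within that span. With a further step of the class in view, the barrier in the conductor-like model of toluene is estimated as the one in the gas phase plus 1.7 kcal/mol; the margin that goes with the estimate is 0.8 kcal/mol, the span's greatest distance from the median; the margin is on the shift alone, not on how true the continuum model is. Carried out on this step, the rule gives 35.7 kcal/mol plus 1.7 kcal/mol, that is 37.4 kcal/mol; in the conductor-like model of toluene the calculation finds 37.2 kcal/mol, so that 0.2 kcal/mol lies between the two, inside the margin; without the 1.7 kcal/mol of the rule the gap is 1.5 kcal/mol.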